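I start with what is drawn. The first partner is `C/[N:5]=[N+:7](\C)[N-:1]C(=O)C(F)(F)F`. It is a chain of three nitrogens. N5 sits at one end and carries a methyl group. N7 stands in the middle and carries the other methyl group and the formal positive charge. N1 sits at the other end and carries the formal negative charge and the trifluoroacetyl group. The second partner is `FC[C:6]#[CH:2]`. C6 bears the fluoromethyl group. C2 bears only hydrogen.

The two ends of the chain must each find one alkyne carbon. I see two ways to pair them. Path 1 is `C/[N:5]=[N+:7](\C)[N-:1]C(=O)C(F)(F)F.FC[C:6]#[CH:2]>>C[N:5]1[N:7](C)[N:1](C(=O)C(F)(F)F)[C:6](CF)=[CH:2]1`. Here N5-C2 forms and N1-C6 forms. Path 2 is `C/[N:5]=[N+:7](\C)[N-:1]C(=O)C(F)(F)F.FC[C:6]#[CH:2]>>C[N:5]1[N:7](C)[N:1](C(=O)C(F)(F)F)[CH:2]=[C:6]1CF`. Here N5-C6 forms and N1-C2 forms. Both pairings close a ring of five atoms. In both, N5-N7 drops to a single bond and C2-C6 drops to a double bond. So the fork comes down to one thing: C6 ends up bonded to N1 in path 1 and to N5 in path 2.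

Which pairing should it be? The forecaster reasoned that the trifluoroacetyl group would pull the lone pair of N1 into the carbonyl. It reasoned that the donating orbital of the chain would then have its bigger lobe on N5. The forecaster argued that the fluoromethyl group would polarise the alkyne and that C2 would carry the bigger accepting lobe. Pairing N5 with C2 should suit those lobes. Putting the acylated N1 onto the substituted C6 would count against path 1, yet the forecaster judged that the penalty would be small. The forecaster expected that path 1 would have the lower barrier.

What follows is electronic energy at ωB97M-V/def2-TZVP on geometries from B3LYP-D3(BJ)/def2-SVP in the gas phase wherever nothing else is named, with each barrier counted from the separated molecules. On the two barriers, the blind forecast that path 1 would have the lower barrier does not hold: the barrier in electronic energy above the separated molecules at ωB97M-V/def2-TZVP//B3LYP-D3(BJ)/def2-SVP in the gas phase on path 2, 10.6 kcal/mol, and that on path 1, 10.7 kcal/mol, are about the same.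

I go to the saddle points now. I take path 1. N1-C6 at the transition state of path 1, 2.22 Å, is longer than N5-C2, 2.07 Å. Path 2 comes next. N1-C2 at the transition state of path 2, 2.10 Å, is shorter than N5-C6, 2.18 Å.

I commit on the energies. The barrier in electronic energy above the separated molecules at ωB97M-V/def2-TZVP//B3LYP-D3(BJ)/def2-SVP in the gas phase of path 1 and that of path 2 lie 0.1 kcal/mol apart, which counts as about the same. Path 2 and path 1 lie too close to name a winner.

What sets the two saddle points apart? I need bond orders for that. The bond orders are of Wiberg's kind, in the IAO basis, at B3LYP-D3(BJ)/def2-SVP. How far have the new bonds come? The mean share of their change in bond order that the two forming bonds have made at the transition state of path 2, 31%, and that at the transition state of path 1, 31%, are about the same. As for the place on the path, the transition state is early in both paths. Now I ask how evenly each pair of bonds is forming. The synchronicity at the transition state of path 2, 0.96, is larger than that at the transition state of path 1, 0.88. I look inside path 2. At the transition state of path 2, N1-C2 and N5-C6 are about equally far along.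

One more comparison remains. The barrier in electronic energy above the separated molecules at B3LYP-D3(BJ)/def2-SVP in the gas phase on path 2, 3.7 kcal/mol, and that on path 1, 4.2 kcal/mol, are about the same. I end with the two ring products. The reaction energy in electronic energy between the separate, relaxed molecules of the two sides at ωB97M-V/def2-TZVP//B3LYP-D3(BJ)/def2-SVP in the gas phase on path 2, -62.8 kcal/mol, and that on path 1, -63.7 kcal/mol, are about the same.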